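`CC[C:9]#[N+:7][CH-:3]/[CH:4]=[N:5]/C`

An ethyl group sits on C9 and a methyl group on N5, and these are the two atoms that join in `CC[C:9]#[N+:7][CH-:3]/[CH:4]=[N:5]/C>>CC[c:9]1[n:7][cH:3][cH:4][n:5]1C`. As drawn, from left to right, this step is a ring closure of a C-imidoyl nitrile ylide to an imidazole. The reactant is an open chain: C9 is triply bonded to N7, which carries the formal plus charge, and N7 is joined to C3, which carries the formal minus charge and one hydrogen. C3 is singly bonded to C4, which bears one hydrogen and is doubly bonded to N5. The new C9-N5 bond closes a neutral five-membered ring. In that ring C3-C4 rises to a double bond, C4-N5 drops to a single bond, and C9-N7 drops to a double bond. C9 now bears two ring nitrogens and the ethyl group, and N5 bears two ring carbons and the methyl group. The geometries come from B3LYP-D3(BJ)/def2-SVP; the barriers, electronic energies in the gas phase, count from the reactant at its lowest located minimum. -1.6 kcal/mol: by so much this step's barrier moves from M06-2X/def2-TZVP, 3.0 kcal/mol, to ωB97M-V/def2-TZVP, 1.4 kcal/mol. Of its class 77 steps are computed alike: for them that move has a median of -1.3 kcal/mol, and eight of ten lie between -1.8 kcal/mol and +0.8 kcal/mol: this step lies inside that span. The allowance is larger than the size of the class's median move, -1.3 kcal/mol, and carries more weight; the barrier at ωB97M-V/def2-TZVP of a next step computed alike is estimated by its barrier at M06-2X/def2-TZVP with the class's median added, give or take 2.1 kcal/mol: eight of ten or more of the counted steps lay inside. By themselves this step's two barriers differ by 1.6 kcal/mol; after the median is added the sum, 1.7 kcal/mol, stands 0.3 kcal/mol away, within the allowance. This step is itself among the 77 steps counted.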